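`COC(=O)[c:8]1[n:6][n:4][cH:11][n:9][n:5]1.FC(F)(F)[C:10]#[CH:2]`

Read the drawing first and trust nothing else yet: C8 of the six-membered ring carries the ester group, C11 across the ring carries only a hydrogen, and each of them has two ring nitrogens as neighbours, N5 and N6 at C8, N4 and N9 at C11. On the alkyne, C10 carries the trifluoromethyl group and C2 is the terminal carbon with its hydrogen. The labels belong to this reaction: `COC(=O)[c:8]1[n:6][n:4][cH:11][n:9][n:5]1.FC(F)(F)[C:10]#[CH:2]>>COC(=O)[C@:8]12[N:6]=[N:4][C@H:11]([N:9]=[N:5]1)[CH:2]=[C:10]2C(F)(F)F`. Two bonds form, C8-C10 and C11-C2, the C2-C10 triple bond drops to a double bond, and the product as drawn has double bonds at N5-N9 and N6-N4.

As drawn, from left to right, this step is a Diels-Alder reaction of an azine with an alkyne.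

What can the structures alone promise? The forecaster reasoned that the ester group makes the ring still poorer in electrons and that the trifluoromethyl group pulls density out of the triple bond. It concluded that neither partner would donate well, and it expected a barrier clearly above that of a well-matched pair. The forecaster argued that C11-C2 would join the two least encumbered atoms, and it expected that bond to run ahead of C8-C10. The forecaster reasoned that a mismatched pairing should put the transition state midway along the path. It expected a single stage through one transition state, with no intermediate.

Now test all of that. What follows is electronic energy at B3LYP-D3(BJ)/def2-SVP in the gas phase, with each barrier counted from the complex of the two partners, wherever nothing else is named. Bond orders are Wiberg bond orders in the IAO basis.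

Take C8 and C10, then C11 and C2: where do they stand near the start of the stretch? The point at 3% of the stretch of the path in which the bonds change has an electronic energy at B3LYP-D3(BJ)/def2-SVP in the gas phase of 12.6 kcal/mol above the complex of the two partners, with 2.69 Å for C8-C10 (bond order 0.05), 2.56 Å for C11-C2 (0.06).

How high is the pass? The calculation gives a 23.1 kcal/mol barrier above the complex of the two partners, in electronic energy at ωB97M-V/def2-TZVP//B3LYP-D3(BJ)/def2-SVP in the gas phase. Beside it stands a 21.0 kcal/mol barrier above the complex of the two partners, in electronic energy at B3LYP-D3(BJ)/def2-SVP in the gas phase. The blind forecast of 22.0 kcal/mol for the barrier in electronic energy above the complex of the two partners at B3LYP-D3(BJ)/def2-SVP in the gas phase lies 1.0 kcal/mol over the calculated value and counts as a hit.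

How many stages does the path have? The blind forecast that the path would run in one stage holds: the path has a single stage.

Where, then, does the transition state lie? 40% of the stretch of the path in which the bonds change lies before the transition state. The blind forecast that the transition state would be central does not hold: at the transition state the two forming bonds stand, on average, at 29% of their change in bond order; under 40% counts as early and over 60% as late, so it is early; the per cent of the stretch measures something else, the place on the way.

Do C8-C10 and C11-C2 change together, or one after the other? C11-C2 has made half of its change by 52% of the stretch of the path in which the bonds change, and C8-C10 has made half of its change by 59% of that stretch. Concerning the sequence, the blind forecast that C11-C2 would change before C8-C10 along the path has the numbers leaning in its favour: they put C11-C2 ahead, though not by enough on every measure for a firm call.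

What do C8-C10 and C11-C2 look like at the close of the stretch? The point at 99% of the stretch of the path in which the bonds change has an electronic energy at B3LYP-D3(BJ)/def2-SVP in the gas phase of 29.1 kcal/mol below the complex of the two partners, with 1.61 Å for C8-C10 (bond order 0.95), 1.52 Å for C11-C2 (1.01).

The point at 99% of that stretch is not the path's end: its energy stands 10.1 kcal/mol above the minimum at the product end of the path. The step comes to a -39.2 kcal/mol reaction energy between the minima at the two ends of the path, in electronic energy at B3LYP-D3(BJ)/def2-SVP in the gas phase.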